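A: Here is the step as drawn: `O([C@@](c1c(c2c(n(c1)C1CC1)nc(N1CCC[C@H]1CO)c(c2)F)=O)([O-:4])[NH2+:10]CCC)CC(F)(F)F.c1cc[nH:3][c:1](c1)=[O:2]>>c12c(nc(N3CCC[C@H]3CO)c(F)c1)n(C1CC1)cc([C@]([OH:4])([NH:10]CCC)OCC(F)(F)F)c2=O.[OH:2][c:1]1[n:3]cccc1`. The forecaster pictured the pyridone as a shuttle, its ring nitrogen giving H3 to O4 and its carbonyl oxygen taking H10 from N10.

B: What happens here is a proton relay by way of 2-pyridone which converts a zwitterionic tetrahedral adduct into the neutral form. Let me read the drawings myself. In the substrate, N10 carries a positive charge, a propyl chain and H10, and O4 carries a negative charge. N10, O4, a trifluoroethoxy group and a ring carbon are all bonded to one tetrahedral carbon. In the pyridone, N3 bears H3 and C1 bears O2. In the products, O4 bears the former H3 and O2 bears the former H10. Two bonds form and two break. What did the forecaster make of the energy?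

A: The forecaster argued that separated charges on atoms bonded to the same carbon should be badly stabilised in the gas phase. It concluded that the zwitterion should lie high in energy and that the step should be strongly downhill.

B: What of O4, beside the trifluoroethoxy group and the ring?

A: The forecaster thought they would weaken O4 somewhat. It expected O4 to remain a very strong base and H10 to be acidic. It reasoned that the zwitterion might occupy only a shallow basin.

B: And the barrier?

A: The forecaster reasoned that a strongly downhill relay should have an early transition state and a barrier to match.

B: Which bonds did it watch?

A: The forecaster reasoned that the alkoxide was the driving force, so H3 should move first. It expected O4-H3 to be well formed at the saddle point and to stay longer than a finished hydroxyl bond. It reasoned that proton loss from N10 would wait for negative charge to build on the pyridone and raise the basicity of O2. It expected N10-H10 to be moderately stretched, somewhat beyond a normal ammonium bond.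

B: Against what do we set all that?

A: Both geometries and energies were taken from OrbMol v2, which is a neural network potential. Throughout, counting starts at the reactant-side minimum, in gas-phase electronic energy; in that minimum the molecules form a single complex.

B: How high is the climb?

A: The step has a barrier of 3.9 kcal/mol. The blind forecast of 2.5 kcal/mol for the barrier came out 1.4 kcal/mol too low. The barrier counts from a single conformer and arrangement of the partners, and a lower one is not ruled out.

B: Now O4-H3.

A: The computed geometries give O4-H3 at 0.99 Å at the path's end and O4-H3 measuring 1.15 Å in the transition structure. The guess of 1.25 Å for O4-H3 proved 0.10 Å too long.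

B: Next, N3-H3, the bond that breaks on the pyridone.

A: The calculation gives N3-H3 of length 1.06 Å at the path's start and N3-H3 measuring 1.36 Å in the transition state.

B: And H10-O2, the bond that forms on the pyridone oxygen?

A: The optimised structures have H10-O2 measuring 1.01 Å at the path's product end. For the two bonds to oxygen, H10-O2 at the transition state, 1.54 Å, is longer than O4-H3, 1.15 Å.

B: How far has each bond changed?

A: Wiberg bond orders were taken from GFN2-xTB. Around H3 we find O4-H3 with a bond order of 0.51 in the transition state and N3-H3 with a bond order of 0.35. Around H10 we find H10-O2 with a bond order of 0.16 and N10-H10 with a bond order of 0.73. At C1 we find O2-C1 with a bond order of 1.40.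

B: That leaves the length of N10-H10.

A: The geometries have N10-H10 measuring 1.04 Å in the path's first minimum and N10-H10 measuring 1.08 Å in the transition structure. The guess of 1.10 Å for N10-H10 proved 0.02 Å too long. The potential imitates ωB97M-V/def2-TZVPD. One shift fitted to DFT on like steps lowered the energy of the saddle point by three tenths of a kcal/mol. Zero-point energy is not part of the electronic energies, and a hydrogen moves in this step. Not drawn is a hydrogen bond at the start and at the transition state, from a hydrogen on nitrogen of the substrate to a carbonyl oxygen of the substrate.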